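`CC(C)Oc1cccc[c:1]1[O:4][C:5](C)=[S:6]`

Exam question: how high is the barrier of the step below at each level of theory, and how far does each value lie from the value at the level where the structures were optimised?

C1 is a carbon of a benzene ring and carries O4, and the ring carbon next to it carries an isopropoxy group. O4 links C1 to C5, and C5 carries a methyl group and a double bond to S6. Drawn in full, the step is `CC(C)Oc1cccc[c:1]1[O:4][C:5](C)=[S:6]>>CC(C)Oc1cccc[c:1]1[S:6][C:5](C)=[O:4]`. The step drawn here, read from left to right, is a 1,3 shift of an aryl group from oxygen to sulfur in O-aryl thiono compounds. C1-S6 forms and C1-O4 breaks in the same step. O4-C5 rises to a double bond, and C5-S6 drops to a single bond.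

The saddle point and the minima on both sides were optimised at B3LYP-D3(BJ)/def2-SVP in the gas phase, and every other level here is a single point on those structures. Three questions are open. How high is the saddle point at each level? What energy separates reactant and product at each level? How far does each of the other levels lie from the level of the optimisation? Energies are given in electronic energy at B3LYP-D3(BJ)/def2-SVP in the gas phase and a barrier is counted from the reactant at its lowest located minimum, unless something else is named.

The answer opens with a 43.6 kcal/mol barrier at B3LYP-D3(BJ)/def2-SVP in the gas phase, in electronic energy, above the reactant at its lowest located minimum. The first single point gives a 43.5 kcal/mol barrier at B3LYP/def2-SVP//B3LYP-D3(BJ)/def2-SVP in the gas phase, in electronic energy, above the reactant at its lowest located minimum. A second basis set enters with a 42.9 kcal/mol barrier at B3LYP-D3(BJ)/6-31G(d)//B3LYP-D3(BJ)/def2-SVP in the gas phase, in electronic energy, above the reactant at its lowest located minimum. A third basis set gives a 41.4 kcal/mol barrier at B3LYP-D3(BJ)/def2-TZVP//B3LYP-D3(BJ)/def2-SVP in the gas phase, in electronic energy, above the reactant at its lowest located minimum. Two further single points complete the series of barriers. One of them comes to a 48.6 kcal/mol barrier at M06-2X/def2-TZVP//B3LYP-D3(BJ)/def2-SVP in the gas phase, in electronic energy, above the reactant at its lowest located minimum. The other comes to a 45.5 kcal/mol barrier at ωB97X-D/6-311+G(d,p)//B3LYP-D3(BJ)/def2-SVP in the gas phase, in electronic energy, above the reactant at its lowest located minimum.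

Now the reaction energies, taken in the same order. The series opens with a -12.2 kcal/mol reaction energy at B3LYP-D3(BJ)/def2-SVP in the gas phase, in electronic energy, between the reactant and the product, each at its lowest located minimum. Next stands a -11.7 kcal/mol reaction energy at B3LYP/def2-SVP//B3LYP-D3(BJ)/def2-SVP in the gas phase, in electronic energy, between the reactant and the product, each at its lowest located minimum. The third entry is a -11.7 kcal/mol reaction energy at B3LYP-D3(BJ)/6-31G(d)//B3LYP-D3(BJ)/def2-SVP in the gas phase, in electronic energy, between the reactant and the product, each at its lowest located minimum. The fourth is a -14.2 kcal/mol reaction energy at B3LYP-D3(BJ)/def2-TZVP//B3LYP-D3(BJ)/def2-SVP in the gas phase, in electronic energy, between the reactant and the product, each at its lowest located minimum. Then comes a -11.8 kcal/mol reaction energy at M06-2X/def2-TZVP//B3LYP-D3(BJ)/def2-SVP in the gas phase, in electronic energy, between the reactant and the product, each at its lowest located minimum. The series closes with a -13.1 kcal/mol reaction energy at ωB97X-D/6-311+G(d,p)//B3LYP-D3(BJ)/def2-SVP in the gas phase, in electronic energy, between the reactant and the product, each at its lowest located minimum.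

What remains is the distance of each barrier from the one at the level of the optimisation, again in the same order. For the first single point, set against B3LYP-D3(BJ)/def2-SVP, B3LYP/def2-SVP//B3LYP-D3(BJ)/def2-SVP moves the barrier, counted from the reactant at its lowest located minimum, by 0.1 kcal/mol: the two values count as about the same; both barriers are in electronic energy in the gas phase. For the second, set against B3LYP-D3(BJ)/def2-SVP, B3LYP-D3(BJ)/6-31G(d)//B3LYP-D3(BJ)/def2-SVP moves the barrier, counted from the reactant at its lowest located minimum, by 0.7 kcal/mol: the two values count as about the same; both barriers are in electronic energy in the gas phase. The third gives a clear answer too: set against B3LYP-D3(BJ)/def2-SVP, B3LYP-D3(BJ)/def2-TZVP//B3LYP-D3(BJ)/def2-SVP lowers the barrier, counted from the reactant at its lowest located minimum, by 2.2 kcal/mol; both barriers are in electronic energy in the gas phase. Turning to the fourth, set against B3LYP-D3(BJ)/def2-SVP, M06-2X/def2-TZVP//B3LYP-D3(BJ)/def2-SVP raises the barrier, counted from the reactant at its lowest located minimum, by 5.0 kcal/mol; both barriers are in electronic energy in the gas phase. For the fifth, set against B3LYP-D3(BJ)/def2-SVP, ωB97X-D/6-311+G(d,p)//B3LYP-D3(BJ)/def2-SVP raises the barrier, counted from the reactant at its lowest located minimum, by 1.9 kcal/mol; both barriers are in electronic energy in the gas phase.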